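In `[N-:8]=[N+:7]=[O:9].CCOC(=O)C[C:2]#[CH:1]>>CCOC(=O)C[c:2]1[o:9][n:7][n:8][cH:1]1`, the bonds to be made are O9-C2 and N8-C1, and no bond is drawn as breaking outright. As drawn, from left to right, this step is a 1,3-dipolar cycloaddition of nitrous oxide to an alkyne.

On the left stands nitrous oxide, `[N-:8]=[N+:7]=[O:9]`, a chain of three atoms in which O9 is doubly bonded to N7 and N7 is doubly bonded to N8. The formal positive charge lies on N7 and the formal negative charge on N8. The partner, `CCOC(=O)C[C:2]#[CH:1]`, is an ethyl ester that carries a carbon-carbon triple bond between C2 and C1. C1 is the end of the alkyne and bears one hydrogen. C2 bears a methylene group, which links it to the carbonyl carbon of the ester. On the right stands `CCOC(=O)C[c:2]1[o:9][n:7][n:8][cH:1]1`, a neutral five-membered ring of one oxygen, two nitrogens and two carbons. C2, the alkyne carbon with the methylene group, takes the oxygen end of the chain, and C1, the alkyne carbon with the hydrogen, takes the nitrogen end. In a Kekulé drawing of the ring, O9-N7 drops to a single bond and C2-C1 is a double bond. The formal charges on N7 and N8 are gone.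

The energies are electronic, in the gas phase; one set of geometries, optimised at B3LYP-D3(BJ)/def2-SVP, serves both levels; each reaction energy is taken between the separate, relaxed molecules of the two sides. For this step the calculation gives a reaction energy of -43.7 kcal/mol at B3LYP/def2-SVP and of -47.6 kcal/mol at B3LYP-D3(BJ)/def2-SVP: a shift of -3.9 kcal/mol. For this class (119 counted steps), the median shift is -4.3 kcal/mol, with eight of ten between -6.0 kcal/mol and -3.9 kcal/mol; this step is among those counted and lies at the upper end of that span. For a further step of this class, the reaction energy at B3LYP-D3(BJ)/def2-SVP is estimated as the one at B3LYP/def2-SVP less 4.3 kcal/mol; 1.7 kcal/mol is the margin, as far as that span reaches from the median; that margin is on the change of level alone. For this step the rule yields -43.7 kcal/mol less 4.3 kcal/mol, that is -48.0 kcal/mol; the value computed at B3LYP-D3(BJ)/def2-SVP is -47.6 kcal/mol; the difference, 0.4 kcal/mol, is inside the margin; the rule aside, 3.9 kcal/mol separates the value at B3LYP/def2-SVP from the value at B3LYP-D3(BJ)/def2-SVP.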